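Look at what sits on the reacting atoms in `F/[CH:7]=[CH:8]/[CH:4]=[CH2:5].C[C:2](C)=[CH:3]C=O>>C[C:2]1(C)[C@@H:7](F)[CH:8]=[CH:4][CH2:5][C@@H:3]1C=O`. C7 carries a fluorine atom, and C5 is a bare methylene end of the same chain. On the other molecule, C2 carries two methyl groups and C3 carries the formyl group.

The step drawn here, read from left to right, is a Diels-Alder reaction.

Two bonds form, C5-C3 and C7-C2, and a ring of six carbons closes. C3-C2, C8-C7 and C5-C4 each drop to a single bond, and C4-C8 rises to a double bond. This path is exo and s-cis.

What should that drawing tell you about the climb? The forecaster reasoned that the two methyl groups on C2 would raise the barrier. It thought the fluorine on C7 would add a little to that. It expected the s-cis aldehyde to add a little more. And the energy of the whole step? The forecaster reasoned that turning two pi bonds into two sigma bonds should release energy. It expected the quaternary centre at C2 and the lost conjugation of aldehyde and alkene to erode part of that.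

Now to the numbers, and you need a convention for them: unless the sentence names something else, read every energy as electronic energy at ωB97M-V/def2-TZVP on geometries from B3LYP-D3(BJ)/def2-SVP in the gas phase and every barrier as measured from the separated molecules.

How high is the saddle point, then? The calculation gives a 20.9 kcal/mol barrier in electronic energy above the separated molecules at ωB97M-V/def2-TZVP//B3LYP-D3(BJ)/def2-SVP in the gas phase. The blind forecast of 27.5 kcal/mol for the barrier in electronic energy above the separated molecules at ωB97M-V/def2-TZVP//B3LYP-D3(BJ)/def2-SVP in the gas phase was 6.6 kcal/mol too high.

But which barrier do you mean? Change the kind of energy and the number changes with it. With zero-point energy you have a 23.0 kcal/mol barrier in electronic energy with zero-point energy above the separated molecules at ωB97M-V/def2-TZVP//B3LYP-D3(BJ)/def2-SVP in the gas phase.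

The enthalpy of activation is the heat that must go in at constant pressure to bring the starting molecules to the saddle point. Here you find a 21.9 kcal/mol barrier in enthalpy above the separated molecules at ωB97M-V/def2-TZVP//B3LYP-D3(BJ)/def2-SVP in the gas phase.

And free energy? Its plain harmonic form comes out as a 36.9 kcal/mol barrier in free energy (harmonic, 1 atm) above the separated molecules at ωB97M-V/def2-TZVP//B3LYP-D3(BJ)/def2-SVP in the gas phase. Treat the low modes after Grimme and you read a 37.3 kcal/mol barrier in free energy (low modes after Grimme, 1 atm) above the separated molecules at ωB97M-V/def2-TZVP//B3LYP-D3(BJ)/def2-SVP in the gas phase. Change the standard state as well and you arrive at a 35.4 kcal/mol barrier in free energy (low modes after Grimme, 1 M) above the separated molecules at ωB97M-V/def2-TZVP//B3LYP-D3(BJ)/def2-SVP in the gas phase.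

From where do you count? So far you have counted from the separated molecules. The two partners also form a complex, a minimum of its own, and from there the calculation has a 23.5 kcal/mol barrier in electronic energy above the complex of the two partners at ωB97M-V/def2-TZVP//B3LYP-D3(BJ)/def2-SVP in the gas phase. In free energy that complex lies beneath a 27.3 kcal/mol barrier in free energy (low modes after Grimme, 1 M) above the complex of the two partners at ωB97M-V/def2-TZVP//B3LYP-D3(BJ)/def2-SVP in the gas phase.

Where does the step lead? The path has a -40.5 kcal/mol reaction energy in electronic energy between the minima at the two ends of the path at ωB97M-V/def2-TZVP//B3LYP-D3(BJ)/def2-SVP in the gas phase. The geometry level has a -33.8 kcal/mol reaction energy in electronic energy between the minima at the two ends of the path at B3LYP-D3(BJ)/def2-SVP in the gas phase. The step has a -44.4 kcal/mol reaction energy in electronic energy between the separate, relaxed molecules of the two sides at ωB97M-V/def2-TZVP//B3LYP-D3(BJ)/def2-SVP in the gas phase. As for the reaction energy, the blind forecast of -30.0 kcal/mol for the reaction energy in electronic energy between the separate, relaxed molecules of the two sides at ωB97M-V/def2-TZVP//B3LYP-D3(BJ)/def2-SVP in the gas phase was 14.4 kcal/mol too high.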